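In `FC(F)C[C:5]#[CH:7].Cl[B:4](Cl)[Cl:8]>>FC(F)C/[C:5](=[CH:7]/[B:4](Cl)Cl)[Cl:8]`, the alkyne carbon C5 bears a methylene group leading on to a difluoromethyl end, the alkyne carbon C7 bears one hydrogen, and B4 bears three chlorine atoms, Cl8 among them. As drawn, from left to right, this step is a haloboration of an alkyne, boron and the halogen adding to one side over four centres. The left side holds two molecules. The first, `[CH:7]#[C:5]CC(F)F`, is a terminal alkyne, a chain of four carbon atoms with the triple bond C7-C5 at one end and two fluorine atoms on the carbon at the other end. The second, `Cl[B:4](Cl)[Cl:8]`, is boron trichloride. The right side holds one molecule, `FC(F)C/[C:5]([Cl:8])=[CH:7]/[B:4](Cl)Cl`, an alkenyl dichloroborane, and every atom of the left side is found in it. Two bonds form: C7-B4 joins the terminal carbon to boron, and C5-Cl8 joins the inner alkene carbon to a chlorine atom that stood on boron on the left side. One bond breaks: B4-Cl8 is lost. C7-C5 drops to a double bond. B4 has three bonded neighbours on each side of the arrow, with C7 in the place of Cl8. In the alkene as drawn, Cl8 and B4 stand cis across C7-C5, and the methylene carbon stands trans to B4. Each reaction energy is the difference between the separate, relaxed molecules of the two sides: what the product side has, less what the reactant side has; throughout this class two molecules become one; the level is B3LYP-D3(BJ)/def2-SVP in the gas phase, for geometries and harmonic frequencies too; 298.15 K, every species an ideal gas at 1 atm. The electronic reaction energy of this step, -23.1 kcal/mol, becomes -9.6 kcal/mol in free energy: the correction amounts to +13.5 kcal/mol. By itself the entropy term is +11.1 kcal/mol: of two molecules' translation and rotation only one molecule's is left in the product; zero-point energy and thermal enthalpy make up the other +2.4 kcal/mol of the correction. Class aside, over 22,021 computed steps in which two molecules become one, none larger than 28 non-hydrogen atoms, the corrections have their median at +18.1 kcal/mol; +16.1 kcal/mol to +19.7 kcal/mol holds four in five; for a step whose class is not counted, that gives: electronic reaction energy plus 18.1 kcal/mol, margin 2.0 kcal/mol. The margin is too narrow for some kinds of joining, though, whose correction is only about 15 kcal/mol. +13.7 kcal/mol is the median correction of 62 counted steps of this one class; four in five of them lie from +12.6 kcal/mol to +14.6 kcal/mol; the step told here stands inside that range. The reaction energy in free energy of a further step of this class is estimated by its electronic reaction energy plus 13.7 kcal/mol, the margin being 1.1 kcal/mol, that range's farthest reach from its median; the two margins come from how far the corrections scatter; the error of the level itself is in neither. Here the rule by the count of molecules yields -5.0 kcal/mol and the calculation -9.6 kcal/mol: a gap of 4.6 kcal/mol, outside that rule's margin of 2.0 kcal/mol. The class's rule yields -23.1 kcal/mol plus 13.7 kcal/mol, that is -9.4 kcal/mol, and leaves 0.2 kcal/mol to the computed -9.6 kcal/mol: inside the class's margin of 1.1 kcal/mol; the nearer estimate is the class's.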